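What can be read off the drawings before any number is asked for? The aldehyde `C[CH:1]=[O:9]` carries a methyl group and the hydrogen H1 on its carbonyl carbon C1, which is doubly bonded to O9. Its partner `C=C(C)[N:6]=[CH2:5]` has an unsubstituted methylene end, C5, doubly bonded to N6, and N6 bears an isopropenyl group. In the product `C=C(C)[NH:6][CH2:5]/[O+:9]=[C-:1]/C` the hydrogen sits on nitrogen and the oxygen is tied to the methylene carbon. N6-H1 forms, C5-O9 forms, and C1-H1 breaks. C5-N6 drops to a single bond. As drawn, C1 ends with a formal negative charge and O9 with a formal positive one. The reacting atoms C1, H1, N6, C5 and O9 make up a ring of five atoms at the transition state.

What would one expect from that alone? The forecaster reasoned that the product, with its divalent carbon next to a cationic oxygen, should lie high above the aldehyde. It concluded that the transition state should therefore be late. The forecaster argued that electron density on N6 would build as oxygen attacks C5. Only then, it reasoned, would H1 be acidic enough to move. So the carbon-oxygen bond was expected to change ahead of the nitrogen-hydrogen bond, and the path was expected to run in two stages over one saddle point. The forecaster thought that the isopropenyl and methyl groups would ease the cost only slightly, and it expected a high barrier.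

Before any of this can be tested, what do the numbers mean? On the conventions, charges are IAO charges and bond orders are Wiberg bond orders in the IAO basis. As for the energies, what follows is electronic energy at B3LYP-D3(BJ)/def2-SVP in the gas phase wherever nothing else is named, with each barrier counted from the complex of the two partners.

Where do the hydrogen and the oxygen stand near the top of the climb? The things to look at are the two bonds to H1 and the contact between C5 and O9: 51% into the stretch of the path in which the bonds change, the electronic energy at B3LYP-D3(BJ)/def2-SVP in the gas phase stands at 40.4 kcal/mol above the complex of the two partners; N6-H1 is 1.11 Å long (bond order 0.66), C5-O9 is 1.91 Å long (0.47), C1-H1 is 1.74 Å long (0.25).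

How are the two bonds to H1 related on the way? In the calculation, along the path N6-H1 and C1-H1 change together. Concerning the sequence of the oxygen's bond and the hydrogen's new bond, the blind forecast that C5-O9 would change before N6-H1 along the path is one that the numbers lean against: they put N6-H1 ahead, though not by enough on every measure for a firm call.

What is still going on beyond the top? The bond to watch next is the one between the methylene carbon and the oxygen, beside the distance from H1 to its old carbon: 74% into the stretch of the path in which the bonds change, the electronic energy at B3LYP-D3(BJ)/def2-SVP in the gas phase stands at 38.6 kcal/mol above the complex of the two partners; N6-H1 is 1.04 Å long (bond order 0.78), C5-O9 is 1.64 Å long (0.71), C1-H1 is 1.97 Å long (0.12).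

What is the form of the path as a whole? The blind forecast that the path would run in two stages holds: the path runs in two stages through a single transition state, with no minimum between them. On the place of the saddle point, the forecast that the transition state would be late holds: judged by how far the bond changes have come, the transition state is late.

How high is the top? The path's own profile shows a barrier in electronic energy above the complex of the two partners at B3LYP-D3(BJ)/def2-SVP in the gas phase that comes to 40.5 kcal/mol. A second treatment on the same geometries yields a barrier in electronic energy above the complex of the two partners at ωB97M-V/def2-TZVP//B3LYP-D3(BJ)/def2-SVP in the gas phase that comes to 43.4 kcal/mol. For the height of the climb, the blind forecast of 40.0 kcal/mol for the barrier in electronic energy above the complex of the two partners at B3LYP-D3(BJ)/def2-SVP in the gas phase came out 0.5 kcal/mol too low, which counts as a hit.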